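`C1CC1[NH2+:1][BH3-:8].CCC[N:2]=[CH2:4]>>C1CC1[NH:1][BH2:8].CCC[NH:2][CH3:4]`

`C1CC1[NH2+:1][BH3-:8].Fc1ccccc1[N:2]=[CH2:4]>>C1CC1[NH:1][BH2:8].Fc1ccccc1[NH:2][CH3:4]`

Read from left to right, both reactions drawn here are of one class: each is a transfer of two hydrogens from an amine borane to an imine.

The one change is the group on N2 of the imine: a propyl chain in the propyl member, a benzene ring in the 2-fluorophenyl member, with a fluorine on the ring carbon next to the one bonded to N2. The rest of the imine is the same in both: a double bond joins N2 to C4, a methylene end. The other reactant is one molecule in both, the amine borane of cyclopropylamine. N1 carries the three-membered ring, two hydrogens, one of them H1, and a positive formal charge; B8, bonded to N1, carries three hydrogens, one of them H8, and a negative formal charge. In each reaction H1-N2 and H8-C4 form, while H1-N1 and B8-H8 break. C4-N2 drops to a single bond, and the formal charges on N1 and B8 are gone. The changed group sits directly on a reacting atom, one that gains a bond. One product is the same for both members: a neutral compound in which N1 keeps its ring and B8 and holds one hydrogen, and B8 holds two. The other is a secondary amine, with N2 bearing the former H1, a methyl group that contains C4 and H8, and the changed group.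

The two barriers have the same kind of zero: the separated molecules; every barrier below is an electronic energy in the gas phase; the geometries come from B3LYP-D3(BJ)/def2-SVP for both levels; no lower barrier is named where the two lie within 1.0 kcal/mol. For the propyl member the barrier at M06-2X/def2-TZVP is 10.7 kcal/mol, for the 2-fluorophenyl member it is 4.5 kcal/mol, a gap of 6.2 kcal/mol with the 2-fluorophenyl member as the lower. At ωB97M-V/def2-TZVP the calculation gives 12.0 kcal/mol for the propyl member and 5.9 kcal/mol for the 2-fluorophenyl member; between the two lies a gap of 6.1 kcal/mol, the 2-fluorophenyl member being the lower. The change from M06-2X/def2-TZVP to ωB97M-V/def2-TZVP moves the propyl member's barrier by +1.3 kcal/mol and the 2-fluorophenyl member's by +1.4 kcal/mol; the gap, the 2-fluorophenyl member's barrier less the propyl member's, goes from -6.2 kcal/mol to -6.1 kcal/mol: a move of 0.1 kcal/mol. Over 149 counted pairs, made of 124 reactions of this class, a single barrier moves by a median of 1.8 kcal/mol, the gap of a pair by a median of 0.2 kcal/mol, signs left aside; eight of ten gaps stay within 0.5 kcal/mol; of the 92 pairs whose gap is called at M06-2X/def2-TZVP, the order at ωB97M-V/def2-TZVP is the same in 84, the reverse in none and too close to call in 8; the class's count takes in this pair too. When a further pair of the class is taken up, the gap at M06-2X/def2-TZVP carries over to ωB97M-V/def2-TZVP as it is, within 0.5 kcal/mol in eight cases of ten; the barriers themselves move at least twice as far: 1.8 kcal/mol in the median against 0.2 kcal/mol; what is counted is what the change of level does to a pair's gap, not the error of either level. This pair's gap moves by 0.1 kcal/mol, within the allowance of 0.5 kcal/mol; and the order stands: the lower barrier is the 2-fluorophenyl member's at M06-2X/def2-TZVP and at ωB97M-V/def2-TZVP.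

How often such an estimate holds was counted on some computed cases of the class; for further cases it may hold less often.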